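`C/[N:6]=[N+:8](\C)[N-:2]C.[CH:9]#[CH:7]>>C[N:6]1[N:8](C)[N:2](C)[CH:7]=[CH:9]1`

`CC(=O)[N-:2]/[N+:8](C)=[N:6]/C.[CH:9]#[CH:7]>>CC(=O)[N:2]1[N:8](C)[N:6](C)[CH:9]=[CH:7]1`

Taken from left to right as drawn, the one reaction is a 1,3-dipolar cycloaddition of an azimine to an alkyne and so is the other.

One group separates the methyl member from the acetyl member: N2 carries a methyl group in the one and an acetyl group in the other. On the left-hand side of each reaction stand two molecules. One is an open chain of three nitrogens, N6, N8 and N2, with a double bond between N6 and N8, a plus charge on N8 and a minus charge on N2. The other is the alkyne, with C9 and C7 joined by a triple bond. On the right-hand side stands one molecule with no formal charges, and it holds a ring of five atoms. Going round that ring, the order is N2, N8, N6, C9, C7. In both members, N6-C9 and N2-C7 are new bonds. N6-N8 drops to a single bond, and C9-C7 goes from triple to double; no pair of atoms comes apart. The changed group sits directly on N2, an atom that gains a new bond: at the end of the chain on the left, and on a ring atom bonded to C7 on the right. In the acetyl member, the carbonyl carbon is the atom attached to N2, and its oxygen stands outside the ring.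

The four reaction energies are electronic energies, computed for the gas phase; lower means further towards the negative; at 1.0 kcal/mol or less apart, two reaction energies are too close to call; one definition serves both members: right-hand side less left-hand side, taken between the separate, relaxed molecules of the two sides; the same structures, those optimised at B3LYP-D3(BJ)/def2-SVP, are used at both levels.

Taken at B3LYP-D3(BJ)/def2-SVP, the reaction energy is -54.6 kcal/mol in the methyl member's case and -65.1 kcal/mol in the acetyl member's, so that the acetyl member lies 10.5 kcal/mol lower.

At B3LYP-D3(BJ)/def2-TZVP the reaction energy of the methyl member is -47.1 kcal/mol and that of the acetyl member -56.3 kcal/mol, so that the acetyl member lies 9.2 kcal/mol lower.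

The difference, the acetyl member's reaction energy less the methyl member's, is itself a reaction energy: that of a formal exchange, the acetyl member's reaction run forwards and the methyl member's run backwards.

From B3LYP-D3(BJ)/def2-SVP to B3LYP-D3(BJ)/def2-TZVP, +7.5 kcal/mol is the shift of the methyl member's reaction energy and +8.8 kcal/mol that of the acetyl member's; the difference reads -10.5 kcal/mol at B3LYP-D3(BJ)/def2-SVP and -9.2 kcal/mol at B3LYP-D3(BJ)/def2-TZVP and so changes by 1.3 kcal/mol.

In this class, where 570 pairs of 377 reactions are counted, signs aside, the median is 9.5 kcal/mol for a reaction energy's shift and 1.1 kcal/mol for a difference's change, and 1.8 kcal/mol bounds the change in eight pairs out of ten; for the 447 pairs that can be ranked at B3LYP-D3(BJ)/def2-SVP, the ranking at B3LYP-D3(BJ)/def2-TZVP is the same in 411, reversed in none and too close to call in 36; this pair was itself counted.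

Given a further pair from this class, carry the difference at B3LYP-D3(BJ)/def2-SVP over unchanged; eight times out of ten the difference at B3LYP-D3(BJ)/def2-TZVP lies within 1.8 kcal/mol of that; in 411 of the 447 ranked pairs the lower member stays the same; for a single reaction energy the median shift is 9.5 kcal/mol, two times the difference's 1.1 kcal/mol or more; the accuracy of either level is not what these counts test.

This pair: a change of 1.3 kcal/mol in the difference, within the 1.8 kcal/mol that covers eight pairs in ten; the ranking is the same both times: the acetyl member lies lower at B3LYP-D3(BJ)/def2-SVP and at B3LYP-D3(BJ)/def2-TZVP.

How often such an estimate holds was counted on some computed cases of the class; for further cases it may hold less often.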